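Look at the two molecules as drawn before you think about any energy. The ring partner `N#C[C:4]1=[CH:6]C[CH:8]=[CH:7]1` is a five-membered carbon ring with two double bonds, C6-C4 and C7-C8, joined through the single bond C4-C7. What sits on the reacting atoms? C4 bears the cyano group, and C6 and C8 are both tied to the one saturated methylene carbon of the ring. The other partner, `[CH2:3]=[CH2:5]`, carries nothing but hydrogen on C3 and C5.

Which bonds have to change to reach `N#C[C:4]1=[CH:7][C@@H:8]2C[C@H:6]1[CH2:3][CH2:5]2`? Two bonds form: C6-C3 is a new bond and C8-C5 is a new bond. C6-C4 drops to a single bond, C7-C8 drops to a single bond, and C3-C5 drops to a single bond, while C4-C7 rises to a double bond. Notice that C6 stands next to the carbon with the cyano group and C8 does not, so the two ends of the ring partner are not alike. At the saddle point the reacting atoms form a ring of six atoms.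

Now you need an energy, and an energy needs a convention: the level is B3LYP-D3(BJ)/def2-SVP in the gas phase and the energies are given in electronic energy, unless something else is named; a barrier is counted from the separated molecules. The saddle point and the minima on both sides were optimised at that level, and every other level you will meet is a single point on those geometries. How high is the climb at the geometry's own level? The calculation finds a barrier of 11.6 kcal/mol in electronic energy above the separated molecules at B3LYP-D3(BJ)/def2-SVP in the gas phase. And where does the product lie? You get a reaction energy in electronic energy between the separate, relaxed molecules of the two sides at B3LYP-D3(BJ)/def2-SVP in the gas phase that comes to -31.5 kcal/mol.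

What does the same saddle point cost at other levels? Take them one by one. With the next level you have a barrier of 11.2 kcal/mol in electronic energy above the separated molecules at PBE0-D3(BJ)/def2-TZVP//B3LYP-D3(BJ)/def2-SVP in the gas phase. For the shift, going from B3LYP-D3(BJ)/def2-SVP to PBE0-D3(BJ)/def2-TZVP//B3LYP-D3(BJ)/def2-SVP, in electronic energy in the gas phase, moves the barrier, counted from the separated molecules, by 0.4 kcal/mol, which counts as about the same. Its product side shows a reaction energy in electronic energy between the separate, relaxed molecules of the two sides at PBE0-D3(BJ)/def2-TZVP//B3LYP-D3(BJ)/def2-SVP in the gas phase that comes to -36.7 kcal/mol.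

Then comes a barrier of 15.9 kcal/mol in electronic energy above the separated molecules at M06-2X/def2-TZVP//B3LYP-D3(BJ)/def2-SVP in the gas phase. Against the geometry's own level, going from B3LYP-D3(BJ)/def2-SVP to M06-2X/def2-TZVP//B3LYP-D3(BJ)/def2-SVP, in electronic energy in the gas phase, raises the barrier, counted from the separated molecules, by 4.3 kcal/mol. Here the computed product side is a reaction energy in electronic energy between the separate, relaxed molecules of the two sides at M06-2X/def2-TZVP//B3LYP-D3(BJ)/def2-SVP in the gas phase that comes to -30.6 kcal/mol.

One level remains, and it yields a barrier of 17.0 kcal/mol in electronic energy above the separated molecules at ωB97X-D/6-311+G(d,p)//B3LYP-D3(BJ)/def2-SVP in the gas phase. Beside it stands a reaction energy in electronic energy between the separate, relaxed molecules of the two sides at ωB97X-D/6-311+G(d,p)//B3LYP-D3(BJ)/def2-SVP in the gas phase that comes to -33.4 kcal/mol. What is the shift this time? Going from B3LYP-D3(BJ)/def2-SVP to ωB97X-D/6-311+G(d,p)//B3LYP-D3(BJ)/def2-SVP, in electronic energy in the gas phase, raises the barrier, counted from the separated molecules, by 5.3 kcal/mol.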